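Two schemes sit side by side on my page: `[H]/N=[C:6](\C)[OH:12].C=[C:13]=[O:11]>>[H]/N=[C:6](\C)[O:11][C:13](=C)[OH:12]` is the first reaction and `C[CH:10]1O[CH:5]1[CH3:14].O=C[CH:2]=[O:8]>>C[CH:10](O[CH:5]=[CH2:14])[CH:2](C=O)[OH:8]` is the second reaction. Which of the two, the ketene addition to the imidic acid or the opening of the dimethyl epoxide onto glyoxal, has the higher barrier, and how does the gap between them change on the way from electronic energy to free energy?

Start with the first reaction and read it atom by atom. One partner, `[H]/N=[C:6](\C)[OH:12]`, is an imidic acid, the tautomer of acetamide: a carbon, C6, carrying a methyl group, a double bond to a nitrogen with its own hydrogen, and a hydroxyl oxygen, O12. The other partner, `C=[C:13]=[O:11]`, is ketene: a methylene end, then the central carbon C13, then the oxygen O11, with double bonds along the chain. Now follow the labels. The hydroxyl oxygen crosses over: C6-O12 breaks and C13-O12 forms, and O12 takes its hydrogen with it. The ketene oxygen goes the other way: C6-O11 forms, and C13-O11 drops to a single bond. Two bonds form and one breaks, and the drawing puts all of it in the same step. At the transition state the reacting atoms form a ring of four atoms, C6, O12, C13 and O11.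

What comes out is `[H]/N=[C:6](\C)[O:11][C:13](=C)[OH:12]`. C6 still has its methyl group and its double bond to nitrogen, and the hydrogen on that nitrogen has stayed put. O11 now bridges C6 and C13. C13 carries O12 with its hydrogen and keeps its double bond to the methylene carbon. That end of the product is an enol, a group that neither partner had at the start. The carbon-oxygen double bond of ketene is gone. Every hydrogen in this scheme ends on the atom it started on.

The second reaction starts from `C[CH:10]1O[CH:5]1[CH3:14]`, an epoxide: a three-membered ring of C10, C5 and an oxygen, with a methyl group on each ring carbon. The methyl carbon on C5 is labelled C14, and one of its hydrogens is named H14. The partner, `O=C[CH:2]=[O:8]`, is glyoxal, two aldehyde groups joined carbon to carbon. C2 and O8 are the carbon and oxygen of the aldehyde that reacts, and the other aldehyde is a bystander. C10-C2 forms and joins the partners. C5-C10 breaks and opens the ring, and the ring oxygen stays on both C10 and C5. C14-H14 breaks and O8-H14 forms, which carries H14 from the methyl carbon to the aldehyde oxygen. C5-C14 rises to a double bond and C2-O8 drops to a single bond. Again the drawing puts everything in the same step. At the transition state the reacting atoms form a ring of six atoms, C10, C5, C14, H14, O8 and C2.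

The product is `C[CH:10](O[CH:5]=[CH2:14])[CH:2](C=O)[OH:8]`. C5 and C14 are now a vinyl group on the old ring oxygen, which gives a vinyl ether. C10 keeps its methyl group and now bears C2. C2 carries a hydroxyl group, O8 with the former H14, and the untouched aldehyde. The three-membered ring is gone.

The schemes have some things in common. In each, a carbon-oxygen double bond of one partner ends up as a single bond, and each product has a hydroxyl group and a carbon-carbon double bond with an oxygen on it. They part in other ways too. The first reaction has nitrogen in it and a carbon-oxygen bond that breaks; the second has no nitrogen and a carbon-carbon bond that breaks. The second reaction begins with a ring in its drawing, and the first has none. The bonds to hydrogen sit on the methyl group, the methylene end, the nitrogen and the hydroxyl oxygen in the first reaction, and on the methyl groups, the ring carbons and the aldehyde carbons in the second.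

Held up against each other on the page, one or more of the bonds that form or break in the second reaction end at a hydrogen atom, in the first reaction none does; both start from two molecules and end as one; the two are paired because their electronic barriers lie within 5.0 kcal/mol, their heavy atoms within three, they share no molecule and are not of one class.

The level is ωB97M-V/def2-TZVP on geometries from B3LYP-D3(BJ)/def2-SVP in the gas phase throughout; each barrier is counted from the separated molecules. Zero-point and thermal terms come from a frequency calculation at B3LYP-D3(BJ)/def2-SVP, at 298.15 K.

For the first reaction, in kcal/mol: 50.6 in electronic energy, 51.7 with zero-point energy, 50.7 as an enthalpy, 63.1 as a free energy (harmonic, 1 atm), 61.5 as a free energy (low modes after Grimme, 1 M). The second reaction's barrier in kcal/mol: electronic energy 54.6; with zero-point energy 52.9; enthalpy 52.1; free energy (harmonic, 1 atm) 64.9; free energy (low modes after Grimme, 1 M) 63.3.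

From 1 atm to 1 M both free-energy barriers fall by 1.9 kcal/mol at 298.15 K (RT ln 24.46): in each reaction two molecules become one saddle point. Apart from the standard state, the last step moves the first reaction's barrier by +0.3 and the second's by +0.3 kcal/mol: the low modes' treatment after Grimme.

In electronic energy the second reaction's barrier is the higher by 4.0 kcal/mol, in free energy (low modes after Grimme, 1 M) by 1.8 kcal/mol: the gap has shrunk by 2.2 kcal/mol. Zero-point energy gives +2.8, the step to enthalpy -0.2, the step to free energy -0.4 and the last step 0.0 kcal/mol to the first reaction's barrier less the second's; a plus raises the first reaction's barrier against the second's. No other step moves the gap as far as zero-point energy does; among pairs of this kind (a hydrogen at the changing bonds in one reaction alone; both from two molecules to one) chosen as this one is, computed alike, in which one step leads at all, it is that step in 57 of every 100. Adding zero-point energy moves the second reaction's barrier by -1.7 and the first reaction's by +1.1 kcal/mol: the second reaction's step is the lower.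

C14-H14, a bond that breaks, sits in the methyl group attached to the ring carbon C5 of the epoxide. The drawings show seven bonds to hydrogen at the start of the first reaction and ten at the start of the second. The first reaction has seven modes above 2,500 cm-1 in the two separate molecules and seven at the saddle point; the second has ten and nine; in both the first count equals the number of bonds to hydrogen atoms; in the second reaction one bond to hydrogen breaks, C14-H14, and one such mode is missing at the saddle point; in the first reaction none breaks and none is missing. The modes above 2,500 cm-1 move the first reaction's barrier by +0.1 and the second's by -4.0 kcal/mol: the second reaction's part is the lower; all other modes together move the first's by +1.0 and the second's by +2.3 kcal/mol. In this pair, as in 67 of 100 of its kind, the lower zero-point step is that of the reaction with a hydrogen among the atoms whose bonds form or break; here every pair of the kind is counted, whichever step leads, and only the two zero-point steps are compared. The modes above 2,500 cm-1 are the stretches of the bonds to hydrogen; in the second reaction the hydrogen whose bond breaks has no such stretch at the saddle point, and that stretch's zero-point energy comes off the barrier; the modes above 2,500 cm-1 put 4.1 kcal/mol between the two zero-point steps, and all other modes together close 1.3 kcal/mol of that gap again.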